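We start at the reactant end of the path, with two partners on the board and every bond as the left side of the drawing has it: `COC(=O)CC[C:4]#[CH:2].C[S:9][OH:6]>>COC(=O)CC[C:4](=[CH2:2])[S@@:9](C)=[O:6]`. On the left stands `[CH:2]#[C:4]CCC(=O)OC`. Its chain carries a methyl ester at one end and a carbon-carbon triple bond at the other, and the labels mark the two triply bonded carbons: C2 is the terminal carbon and C4 is the inner one, joined to the chain. Beside it stands `C[S:9][OH:6]`, a small molecule in which S9 carries a methyl group and O6, and O6 carries H6. On the right, in `[CH2:2]=[C:4](CCC(=O)OC)[S@@:9](C)=[O:6]`, the former H6 is on C2, S9 is on C4, and O6 remains on S9 as the sulfoxide oxygen. Reading the drawing atom by atom, we count two bonds that form, C2-H6 and C4-S9, and one that breaks, O6-H6. C2-C4 is drawn as a triple bond on the left and as a double bond on the right, and S9-O6 as a single bond on the left and as a double bond on the right. The ester group stays as drawn on both sides.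

The step drawn here, read from left to right, is a syn addition of a sulfenic acid to an alkyne over five centres, giving the vinyl sulfoxide.

To follow the path we need two conventions on the board. Unless something else is named, an energy here is an electronic energy at B3LYP-D3(BJ)/def2-SVP in the gas phase and a barrier is counted from the complex of the two partners. By bond order is meant the Wiberg bond order in the IAO basis, by charge the IAO charge.

We read the changing bonds by their labels: C2-H6, C4-S9 and O6-H6. Once 4% of the stretch of the path in which the bonds change lies behind, the electronic energy at B3LYP-D3(BJ)/def2-SVP in the gas phase has come to 9.0 kcal/mol above the complex of the two partners; C2-H6 measures 1.88 Å (bond order 0.07), C4-S9 measures 2.78 Å (0.08), O6-H6 measures 0.99 Å (0.79).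

The path runs in one stage.

How high is the transition state through which C2-H6 and C4-S9 form and O6-H6 breaks? The computed climb comes out as a barrier of 18.0 kcal/mol above the complex of the two partners, in electronic energy at B3LYP-D3(BJ)/def2-SVP in the gas phase, and beside it stands a barrier of 20.4 kcal/mol above the complex of the two partners, in electronic energy at ωB97M-V/def2-TZVP//B3LYP-D3(BJ)/def2-SVP in the gas phase.

Where along the stretch does the transition state lie for C2-H6, C4-S9 and O6-H6? 53% of the stretch of the path in which the bonds change lies before the transition state. And how do we grade it, early or late? Early or late is judged here by the bond orders: on average the three forming and breaking bonds have come 39% of their way at the transition state (early under 40%, late over 60%), which makes it early; the place on the way, in per cent of the stretch, is a second measure.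

We now read C2-H6, C4-S9 and O6-H6 again, at the transition state itself. Once 53% of the stretch of the path in which the bonds change lies behind, the electronic energy at B3LYP-D3(BJ)/def2-SVP in the gas phase has come to 18.0 kcal/mol above the complex of the two partners; C2-H6 measures 1.47 Å (bond order 0.34), C4-S9 measures 2.35 Å (0.39), O6-H6 measures 1.14 Å (0.54). The path goes on beyond the point at 53% of that stretch: the energy there is still 33.3 kcal/mol above the minimum at the product end of the path. The step carries a -15.3 kcal/mol reaction energy between the minima at the two ends of the path, in electronic energy at B3LYP-D3(BJ)/def2-SVP in the gas phase. The def2-SVP basis is too small for the bonds of oxidised sulfur. With the geometries unchanged, a better level, ωB97M-V/def2-TZVP, gives this step a reaction energy of -23.4 kcal/mol.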